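Looking at the two drawings, the forecaster thought at once of a cycloaddition in which both ends of the diazo unit add across the triple bond. Let us put the molecules on the board before we go on: partner A is `COC(=O)[C:6](C#N)=[N+:4]=[N-:8]`, which bears N4, C6 and N8, and partner B is `[CH:9]#[C:7]C#N`, which bears C7 and C9. As drawn, C6 carries the ester group and a cyano group, N4 sits between C6 and N8, and in the alkyne C7 carries a cyano group while C9 carries only a hydrogen. The new bonds are C6-C9 and N8-C7, and with them a ring of five atoms closes, with C6 as a quaternary centre.

Now the reasoning toward the numbers. The forecaster reasoned that the ester group and the cyano group on C6 pull electron density out of the diazo unit and should make it a reluctant nucleophile. It reasoned that the cyano group on the alkyne should leave that partner short of electrons as well. Two such partners, the forecaster argued, would interact only weakly through their frontier orbitals in either direction, so the barrier was expected to be fairly high for this type of reaction. On the geometry, the forecaster thought that the cyano group would polarise the alkyne, so that C9 should be the more electrophilic carbon and should be attacked by C6. The forecaster inferred that C6-C9 should be the more developed contact at the saddle point, while N8-C7 was expected to trail, since the forecaster judged N8 the weaker nucleophilic end. From a barrier and partial bonds of that kind, the forecaster concluded that the transition state would be neither early nor late.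

We turn to the calculation, and we begin with the geometry of the saddle point, where the reacting atoms form a ring of five atoms. The optimised structure has C6-C9 at 2.11 Å at the transition state. On that carbon-carbon distance, the forecast of 2.20 Å for C6-C9 came out 0.09 Å too long, which counts as a hit. The other contact appears with N8-C7 at 2.30 Å. The forecast of 2.50 Å for N8-C7 came out 0.20 Å too long.

Next we ask what the climb costs. A word on conventions: energies are given in electronic energy at ωB97M-V/def2-TZVP//B3LYP-D3(BJ)/def2-SVP in the gas phase, unless something else is named, and a barrier is counted from the separated molecules. For these two molecules the calculation finds a barrier in electronic energy above the separated molecules at ωB97M-V/def2-TZVP//B3LYP-D3(BJ)/def2-SVP in the gas phase that comes to 20.8 kcal/mol. As to this height, the blind forecast of 20.0 kcal/mol for the barrier in electronic energy above the separated molecules at ωB97M-V/def2-TZVP//B3LYP-D3(BJ)/def2-SVP in the gas phase came out 0.8 kcal/mol too low, which counts as a hit.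

What remains is where on the path the saddle point lies. We need one more convention here: charges are IAO charges and bond orders are Wiberg bond orders in the IAO basis, at B3LYP-D3(BJ)/def2-SVP. In these terms, C6-C9 has made 36% of its change in bond order at the transition state, and N8-C7 has made 24% of its change in bond order. Over the pair, the two forming bonds have made 30% of their change in bond order on average. Concerning the position of the saddle point, the blind forecast that the transition state would be central does not hold: the transition state is early.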